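At the reactant end two molecules lie side by side and every bond is still as drawn. One is `Cl[C:8]#[N+:9][O-:4]`, a chain of chlorine, carbon C8, nitrogen N9 and oxygen O4, with a formal positive charge on N9 and a formal negative charge on O4. The other is `O=C1C=CC(=O)[CH:1]=[C:2]1Br`, a six-membered ring with two carbonyl groups and two carbon-carbon double bonds. One of these double bonds joins C1, which bears a hydrogen, to C2, which bears the bromine.

The product is `O=C1C=CC(=O)[C@@H:1]2[C:8](Cl)=[N:9][O:4][C@:2]12Br`. Reading it against the reactants shows what must happen. C8-C1 forms and O4-C2 forms. C8-N9 is drawn triple at the start and double at the end, and C1-C2 drops to a single bond. The atoms C1, C8, N9, O4 and C2 make up a new five-membered ring, joined to the old six-membered ring along C1-C2.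

Three things are open. Where on the way does the energy reach its top, and how high is that top? Do the two new bonds change side by side or in sequence? And where do the atoms stand once the top has been passed?

Some conventions come in now. For the energies, what follows is electronic energy at B3LYP-D3(BJ)/def2-SVP in the gas phase wherever nothing else is named, with each barrier counted from the complex of the two partners. For the electronic bookkeeping, the charges are IAO charges and the bond orders are of Wiberg's kind, in the IAO basis.

Where does the saddle point lie? In the calculation the transition state lies at 27% of the stretch of the path in which the bonds change.

How high is it? The climb comes out as a barrier in electronic energy above the complex of the two partners at B3LYP-D3(BJ)/def2-SVP in the gas phase that comes to 9.4 kcal/mol. A second treatment of the same geometries yields a barrier in electronic energy above the complex of the two partners at ωB97M-V/def2-TZVP//B3LYP-D3(BJ)/def2-SVP in the gas phase that comes to 12.7 kcal/mol.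

What do the two new contacts look like beyond the top? The place to look is the gap between C8 and C1 on one side of the growing ring and the gap between O4 and C2 on the other. The computed path shows that at 48% of the stretch of the path in which the bonds change the electronic energy at B3LYP-D3(BJ)/def2-SVP in the gas phase is 2.6 kcal/mol above the complex of the two partners, with C8-C1 at 1.85 Å (bond order 0.65), O4-C2 at 2.24 Å (0.35).

Is there a sequence in the two closures? As for that, along the path C8-C1 changes before O4-C2.

What remains is the product end. The thing to look at there is the oxygen side of the five-membered ring, where O4 meets the carbon that carries the bromine, next to the carbon side at C8 and C1. Close to the end of the path, at 98% of the stretch of the path in which the bonds change the electronic energy at B3LYP-D3(BJ)/def2-SVP in the gas phase is 30.2 kcal/mol below the complex of the two partners, with C8-C1 at 1.53 Å (bond order 0.95), O4-C2 at 1.54 Å (0.86).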